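`N#Cc1cccc(/[N:3]=[CH:9]/[CH:2]=[N+:4]=[N-:1])c1`

An aryl ring with a cyano group meta to the nitrogen sits on N3, the imine nitrogen of the open chain, and C9 and C2 each bear one hydrogen, as drawn in `N#Cc1cccc(/[N:3]=[CH:9]/[CH:2]=[N+:4]=[N-:1])c1>>N#Cc1cccc(-[n:3]2[cH:9][cH:2][n:4][n:1]2)c1`. The step drawn here, read from left to right, is a ring closure of an alpha-diazoimine to a 1,2,3-triazole. The reactant is a single molecule with an open chain: N3 is double-bonded to C9, C9 is singly bonded to C2, and C2 carries the diazo group, in which N4 is bonded to C2 and formally positive, while the terminal nitrogen N1 is formally negative. Five atoms make up the chain from N3 through C9, C2 and N4 to N1, with the imine nitrogen at one end and the terminal diazo nitrogen at the other. The new bond N3-N1 joins those two ends. N3-C9 and C2-N4 drop to single bonds, and C9-C2 rises to a double bond in the Kekulé drawing of the product. That product is a neutral five-membered ring, in which N3 now bears the aryl ring, C9 and N1, and N1 has N3 and N4 as its two neighbours. Gas phase, electronic energies, barriers from the minimum at the reactant end of the path; the geometries come from B3LYP-D3(BJ)/def2-SVP. Between M06-2X/def2-TZVP and ωB97M-V/def2-TZVP this step's barrier moves by -2.4 kcal/mol: from 12.4 kcal/mol to 10.0 kcal/mol. Over 35 steps of the class, computed alike, that change has a median of -2.2 kcal/mol; its middle eight tenths run from -2.4 kcal/mol to -2.2 kcal/mol: this step lies at the lower edge of that span. Take the barrier at M06-2X/def2-TZVP of a next step computed alike and add the median of its class; the barrier at ωB97M-V/def2-TZVP should lie within 0.2 kcal/mol of that: of the steps counted, eight of ten or more bear that out. Taken as it is, this step's barrier at M06-2X/def2-TZVP misses the one at ωB97M-V/def2-TZVP by 2.4 kcal/mol; adding the median gives 10.2 kcal/mol and leaves 0.2 kcal/mol: within the allowance. This step is itself among the 35 steps counted.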